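`[Cl:1][C:5][Cl:3].COc1ccccc1C(C)(C)[C:2]#[CH:6]>>COc1ccccc1C(C)(C)[C:2]1=[CH:6][C:5]1([Cl:1])[Cl:3]`

`[Cl:1][C:5][Cl:3].CC(C)(c1ccc(Br)cc1)[C:2]#[CH:6]>>CC(C)(c1ccc(Br)cc1)[C:2]1=[CH:6][C:5]1([Cl:1])[Cl:3]`

One class holds both reactions shown: taken from left to right as drawn, either one is an addition of a singlet carbene to an alkyne (a cyclopropene forms).

Both reactions have the same carbene on the left-hand side, in which C5 carries Cl1 and Cl3 and nothing else. Its partner in each case is a terminal alkyne with a triple bond C6-C2, hydrogen on C6, and on C2 a carbon that bears two methyl groups and an aryl ring. Each right-hand side is a single molecule, a cyclopropene whose three-membered ring consists of C2, C5 and C6. The right-hand side has two bonds that the left-hand side lacks, C5-C6 and C5-C2, and these close the ring at the carbene carbon. The bond C6-C2, triple on the left-hand side, is double on the right-hand side; it remains a bond, and no drawn bond is gone altogether. The one group that is changed lies on the aryl ring. In the 2-methoxyphenyl member a methoxy group stands on the ring carbon next to the one attached to the dimethyl-substituted carbon. In the 4-bromophenyl member a bromine atom stands on the ring carbon opposite that attachment point. Each group has this place on both sides of its reaction. It stands neither on C2, C5 or C6 nor on an atom next to one of them: the dimethyl-substituted carbon and ring carbons separate it from C2.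

Neither the kind of energy nor the medium changes: each number is an electronic reaction energy in the gas phase; for both members the reaction energy is taken between the separate, relaxed molecules of the two sides, right-hand side less left-hand side; the structures of reactants and products were optimised once, at B3LYP-D3(BJ)/def2-SVP, and both levels use them; which member has the lower, that is the more negative, reaction energy is said only for differences above 1.0 kcal/mol.

At B3LYP/def2-SVP the reaction energy of the 2-methoxyphenyl member is -68.4 kcal/mol and that of the 4-bromophenyl member -66.6 kcal/mol, so that the 2-methoxyphenyl member lies 1.8 kcal/mol lower.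

For the reaction energy at B3LYP-D3(BJ)/def2-SVP the calculation returns -77.0 kcal/mol for the 2-methoxyphenyl member and -74.1 kcal/mol for the 4-bromophenyl member; the two differ by 2.9 kcal/mol, with the 2-methoxyphenyl member the lower.

The 4-bromophenyl member's reaction energy less the 2-methoxyphenyl member's equals the energy of an exchange on paper, in which the 4-bromophenyl member's reaction runs forwards and the 2-methoxyphenyl member's backwards.

On going from B3LYP/def2-SVP to B3LYP-D3(BJ)/def2-SVP the reaction energy of the 2-methoxyphenyl member shifts by -8.6 kcal/mol, the one of the 4-bromophenyl member by -7.5 kcal/mol; the difference reads +1.8 kcal/mol at B3LYP/def2-SVP and +2.9 kcal/mol at B3LYP-D3(BJ)/def2-SVP and so changes by 1.1 kcal/mol.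

The count for this class covers 249 pairs built from 147 reactions: a pair's difference changes by a median of 0.3 kcal/mol, against 4.6 kcal/mol for a reaction energy alone, both as sizes; in eight pairs out of ten the change is 0.8 kcal/mol or less; a lower member is named at B3LYP/def2-SVP in 67 pairs; at B3LYP-D3(BJ)/def2-SVP that member stays lower in 54, gives way in 1, and the call is too close in 12; the pairs counted for the class include this pair.

On a further pair from this class, carry the difference at B3LYP/def2-SVP over unchanged; eight times out of ten the difference at B3LYP-D3(BJ)/def2-SVP lies within 0.8 kcal/mol of that; of the 67 ranked pairs the ranking survives in 54; a difference changes by 0.3 kcal/mol in the median, a reaction energy on its own shifts by 4.6 kcal/mol: at least twice as much; the counts compare one setting with the other and give no verdict on either level.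

Carried over unchanged, this pair's difference would be off by 1.1 kcal/mol, outside the 0.8 kcal/mol allowed; and the 2-methoxyphenyl member keeps the lower reaction energy from B3LYP/def2-SVP to B3LYP-D3(BJ)/def2-SVP.

How often such an estimate holds was counted on some computed cases of the class; for further cases it may hold less often.

The reaction energies are better taken from ωB97M-V/def2-TZVP, which on the same geometries gives -70.4 kcal/mol for the 2-methoxyphenyl member and -67.9 kcal/mol for the 4-bromophenyl member.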